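`CC(C)C[C:8]1([Se@:1](C)=[O:7])CC[CH2:6]1`

Start with C8. It is a carbon of a four-membered ring, and it carries an isobutyl chain and a selenium, Se1, which in turn bears a methyl group and the oxygen O7. Beside C8 in the ring sits C6, a ring carbon that carries H6. The reaction as drawn is `CC(C)C[C:8]1([Se@:1](C)=[O:7])CC[CH2:6]1>>CC(C)C[C:8]1=[CH:6]CC1.C[Se:1][OH:7]`. As drawn, from left to right, this step is a selenoxide syn elimination. Reading the two sides, H6-O7 forms, H6-C6 and C8-Se1 break, Se1-O7 drops to a single bond, and C6-C8 rises to a double bond. One product is the cyclobutene `CC(C)CC1=CCC1`, and the other is `C[Se]O`.

What would one expect from the structures alone? The forecaster reasoned that a long, weak carbon-selenium bond would cost little to cleave. It argued that a basic oxygen would be well placed to take the proton. It thought that the four-membered ring would hold C8-Se1 and H6-C6 nearly eclipsed. A tertiary C8 should also help as the selenium departs. The forecaster expected some cost on the other side. That cost should come from the cyclic arrangement of the moving atoms and from placing a double bond in a four-membered ring. The forecaster judged that the helpful features would outweigh it. The forecaster reasoned that swapping a weak carbon-selenium bond and a polar selenium-oxygen bond for a carbon-carbon pi bond and a strong oxygen-hydrogen bond would pay. It thought that the new double bond in the small ring would eat into that gain. The forecaster concluded that the step would end downhill in electronic energy.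

Now the calculation. Unless something else is named, an energy here is an electronic energy at ωB97M-V/def2-TZVP on geometries from B3LYP-D3(BJ)/def2-SVP in the gas phase and a barrier is counted from the reactant at its lowest located minimum. For the bare electronic energy, the calculation finds a barrier of 29.5 kcal/mol in electronic energy above the reactant at its lowest located minimum at ωB97M-V/def2-TZVP//B3LYP-D3(BJ)/def2-SVP in the gas phase. The blind forecast of 18.0 kcal/mol for the barrier in electronic energy above the reactant at its lowest located minimum at ωB97M-V/def2-TZVP//B3LYP-D3(BJ)/def2-SVP in the gas phase was 11.5 kcal/mol too low.

Next on the ladder comes a barrier of 25.9 kcal/mol in electronic energy with zero-point energy above the reactant at its lowest located minimum at ωB97M-V/def2-TZVP//B3LYP-D3(BJ)/def2-SVP in the gas phase. Enthalpy follows, with a barrier of 25.7 kcal/mol in enthalpy above the reactant at its lowest located minimum at ωB97M-V/def2-TZVP//B3LYP-D3(BJ)/def2-SVP in the gas phase. The harmonic treatment brings a barrier of 25.9 kcal/mol in free energy (harmonic, 1 atm) above the reactant at its lowest located minimum at ωB97M-V/def2-TZVP//B3LYP-D3(BJ)/def2-SVP in the gas phase. At B3LYP-D3(BJ)/def2-SVP in the gas phase, free energy (harmonic, 1 atm) in place of electronic energy lowers the barrier, counted from the reactant at its lowest located minimum, by 3.6 kcal/mol.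

The treatment of low modes after Grimme gives each vibration an entropy between that of a harmonic oscillator and that of a free rotor, closer to the rotor the softer the vibration, while zero-point energy and enthalpy stay harmonic. With that treatment the step has a barrier of 25.9 kcal/mol in free energy (low modes after Grimme, 1 atm) above the reactant at its lowest located minimum at ωB97M-V/def2-TZVP//B3LYP-D3(BJ)/def2-SVP in the gas phase. Moving to the other standard state gives a barrier of 25.9 kcal/mol in free energy (low modes after Grimme, 1 M) above the reactant at its lowest located minimum at ωB97M-V/def2-TZVP//B3LYP-D3(BJ)/def2-SVP in the gas phase. Its harmonic counterpart is a barrier of 25.9 kcal/mol in free energy (harmonic, 1 M) above the reactant at its lowest located minimum at ωB97M-V/def2-TZVP//B3LYP-D3(BJ)/def2-SVP in the gas phase.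

Where does the step lead? The path ends with a -5.3 kcal/mol reaction energy in electronic energy between the minima at the two ends of the path at ωB97M-V/def2-TZVP//B3LYP-D3(BJ)/def2-SVP in the gas phase. The same two minima show a -6.7 kcal/mol reaction energy in electronic energy between the minima at the two ends of the path at B3LYP-D3(BJ)/def2-SVP in the gas phase. The step also has a 5.6 kcal/mol reaction energy in electronic energy between the separate, relaxed molecules of the two sides at ωB97M-V/def2-TZVP//B3LYP-D3(BJ)/def2-SVP in the gas phase. The blind forecast of -3.0 kcal/mol for the reaction energy in electronic energy between the separate, relaxed molecules of the two sides at ωB97M-V/def2-TZVP//B3LYP-D3(BJ)/def2-SVP in the gas phase was 8.6 kcal/mol too low.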